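Start with the drawing. The aryl azide `[N-]=[N+]=Nc1cccc(F)c1` meets the alkyne `C#Cc1ncco1`, and the whole change is `Fc1cccc([N:5]=[N+:3]=[N-:9])c1.c1coc([C:8]#[CH:1])n1>>Fc1cccc(-[n:5]2[n:3][n:9][cH:1][c:8]2-c2ncco2)c1`. N5 carries the 3-fluorophenyl ring, with the fluorine meta to the azide. N3 stands between N5 and N9. On the other partner, C8 carries the oxazole ring and C1 carries a hydrogen. N5-C8 forms and N9-C1 forms, so a five-membered triazole ring closes, and the triple bond between C8 and C1 ends up inside that ring. The second reaction uses the same alkyne with `C[N:5]=[N+:3]=[N-:9]`, where a methyl group stands on N5. The one change thus sits directly on an atom that takes on a new bond.

From the structures one would expect the aryl ring to conjugate with the azide. The forecaster reasoned that the ring would take up charge developing on the azide as it bends. The forecaster judged that the meta fluorine would reinforce this help. Methyl was thought to offer no such help. Losing that conjugation on bending should count against the ring, but the forecaster judged that the help would outweigh it. The forecaster expected the 3-fluorophenyl member to have the lower barrier, and it guessed a definite gap.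

In the calculation, energies are given in electronic energy at ωB97M-V/def2-TZVP//B3LYP-D3(BJ)/def2-SVP in the gas phase and a barrier is counted from the separated molecules, unless something else is named. The blind forecast that the 3-fluorophenyl member would have the lower barrier does not hold: the barrier in electronic energy above the separated molecules at ωB97M-V/def2-TZVP//B3LYP-D3(BJ)/def2-SVP in the gas phase for the methyl member, 16.4 kcal/mol, is lower than that for the 3-fluorophenyl member, 18.3 kcal/mol. On the number itself, the blind forecast of 1.5 kcal/mol for the gap by which the 3-fluorophenyl member would lie below the other, both barriers taken in electronic energy above the separated molecules at ωB97M-V/def2-TZVP//B3LYP-D3(BJ)/def2-SVP in the gas phase, came out 3.4 kcal/mol too large. Side by side, the barrier in electronic energy above the separated molecules at ωB97M-V/def2-TZVP//B3LYP-D3(BJ)/def2-SVP in the gas phase of the 3-fluorophenyl member lies 1.9 kcal/mol above that of the methyl member.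

Now to the transition state of each member, beginning at N5, where the group was changed. By bond order is meant the Wiberg bond order in the IAO basis, by charge the IAO charge, at B3LYP-D3(BJ)/def2-SVP. The transition state is early in both members. Around the changed group and the two new bonds, the two members are about the same in the share of its change in bond order that N5-C8 has made, the share of its change in bond order that N9-C1 has made and the charge on N5, all at the transition state. For the methyl member alone, at the transition state of the methyl member, N9-C1 and N5-C8 are about equally far along.

The charges on the alkyne carbons come next: the charge on C8 at the transition state of the 3-fluorophenyl member, -0.02 e, is more positive than that at the transition state of the methyl member, -0.05 e, and the charge on C1 at the transition state of the methyl member, -0.19 e, is more negative than that at the transition state of the 3-fluorophenyl member, -0.16 e. At the outer azide nitrogen, the charge on N9 at the transition state of the 3-fluorophenyl member, -0.14 e, is more positive than that at the transition state of the methyl member, -0.17 e.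

Once the ring has closed, the reaction energy in electronic energy between the separate, relaxed molecules of the two sides at ωB97M-V/def2-TZVP//B3LYP-D3(BJ)/def2-SVP in the gas phase for the methyl member, -80.1 kcal/mol, is lower than that for the 3-fluorophenyl member, -72.2 kcal/mol. For the level behind the geometries, the barrier in electronic energy above the separated molecules at B3LYP-D3(BJ)/def2-SVP in the gas phase for the 3-fluorophenyl member, 12.3 kcal/mol, is higher than that for the methyl member, 10.2 kcal/mol.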